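`C[C:4]#[N+:1][O-:6].C/[CH:5]=[CH:7]/C=O`

Before trusting any arrow, name the atoms. The ring in which the bonds change has five members: C4, N1 and O6 from `C[C:4]#[N+:1][O-:6]`, and C5 and C7 from `C/[CH:5]=[CH:7]/C=O`. C4 carries a methyl group and is drawn with a triple bond to N1, which bears the formal positive charge; O6 bears the negative one. C5 carries a methyl group, C7 the aldehyde group, and a double bond joins these two carbons. The product is `C[C:4]1=[N:1][O:6][C@H:5](C)[C@H:7]1C=O`, a ring of five atoms as drawn.

What has to happen? C4-C7 forms and O6-C5 forms. C4-N1 drops to a double bond, and C7-C5 drops to a single bond. That is all the drawings tell. They leave open what a sceptic wants to know. Does the path pass through an intermediate or run through without one? Where on it does the transition state lie? How far has each of the two new bonds come there? How high is the barrier?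

Two conventions come ahead of any number. On the measure of bonding, the bond orders are of Wiberg's kind, in the IAO basis. On the energies, energies are given in electronic energy at B3LYP-D3(BJ)/def2-SVP in the gas phase, unless something else is named, and a barrier is counted from the complex of the two partners.

Start at the reactant end and look at the two gaps that have to close, from C4 to C7 and from O6 to C5. In the calculation, 4% into the stretch of the path in which the bonds change, the electronic energy at B3LYP-D3(BJ)/def2-SVP in the gas phase stands at 7.7 kcal/mol above the complex of the two partners; C4-C7 is 2.61 Å long (bond order 0.05), O6-C5 is 2.46 Å long (0.08).

The next thing to know is whether anything interrupts the way from here to the product. On that, the path runs in one stage.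

Then the position of the saddle point has to be fixed. Along the path, the transition state comes at 38% of the stretch of the path in which the bonds change. A place on the path is one measure; the state of the bonds is another, and judged by how far the bond changes have come, the transition state is early.

Now the question of the two new bonds. Is one of them carrying the other at the top? The computed bond orders say that at the transition state, O6-C5 and C4-C7 are about equally far along. Beyond the saddle point each bond has its own mark to look for: C4-C7 reaches half of its change at 54% of the stretch of the path in which the bonds change, and O6-C5 reaches half of its change at 55% of that stretch.

How high is the top itself? The optimised saddle point has a barrier in electronic energy above the complex of the two partners at B3LYP-D3(BJ)/def2-SVP in the gas phase that comes to 14.9 kcal/mol. One functional is one opinion, and a second one on the same geometry yields a barrier in electronic energy above the complex of the two partners at ωB97M-V/def2-TZVP//B3LYP-D3(BJ)/def2-SVP in the gas phase that comes to 16.6 kcal/mol.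

What remains is the product end, where the same two distances and the energy are worth one further look. There, 97% into the stretch of the path in which the bonds change, the electronic energy at B3LYP-D3(BJ)/def2-SVP in the gas phase stands at 21.5 kcal/mol below the complex of the two partners; C4-C7 is 1.60 Å long (bond order 0.91), O6-C5 is 1.60 Å long (0.83).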